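Question: for `COC[C:1]#[N+:4][S-:7].Clc1cccc([C:6]#[N:5])c1>>COC[c:1]1[n:4][s:7][c:6](-c2cccc(Cl)c2)[n:5]1`, which bonds change in this step, what does the transition state look like, and how high is the barrier?

The answer starts from the frontier orbitals, and for these partner A is `COC[C:1]#[N+:4][S-:7]`, which bears C1, N4 and S7, and partner B is `[N:5]#[C:6]c1cccc(Cl)c1`, which bears N5 and C6. Partner A has the HOMO of partner A at -5.9 eV at B3LYP-D3(BJ)/def2-SVP and the LUMO of partner A at -0.8 eV at B3LYP-D3(BJ)/def2-SVP. Partner B has the HOMO of partner B at -7.4 eV at B3LYP-D3(BJ)/def2-SVP and the LUMO of partner B at -1.9 eV at B3LYP-D3(BJ)/def2-SVP. Which pairing of an occupied with an empty orbital lies closer? The gap from the HOMO of partner A to the LUMO of partner B at B3LYP-D3(BJ)/def2-SVP, 4.0 eV, is smaller than the gap from the HOMO of partner B to the LUMO of partner A at B3LYP-D3(BJ)/def2-SVP, 6.6 eV.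

As drawn, from left to right, this step is a 1,3-dipolar cycloaddition of a nitrile sulfide to a cyano group.

Now the drawn structures. In partner A, C1 carries the methoxymethyl group and a triple bond to N4. N4 bears a formal positive charge, and S7, bound to N4, bears a formal negative charge. In partner B, C6 is the cyano carbon, attached to a benzene ring with a chlorine on it, and N5 is the cyano nitrogen, triple-bonded to C6. Two bonds form: C1-N5 and S7-C6. The product `COC[c:1]1[n:4][s:7][c:6](-c2cccc(Cl)c2)[n:5]1` holds a five-membered ring, where C1 keeps the methoxymethyl group and C6 keeps the chlorophenyl ring. Three questions remain open. How far have the new bonds come at the saddle point, what is left of the two triple bonds, and which way does charge move?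

The optimised structure has a single imaginary frequency of 330i cm-1, with C1-N5 at 2.07 Å and S7-C6 at 2.63 Å at the transition state. By bond order is meant the Wiberg bond order in the IAO basis, by charge the IAO charge, at B3LYP-D3(BJ)/def2-SVP. The bond order of C1-N5 at the transition state, 0.29, and that of S7-C6, 0.25, are about the same. The two triple bonds of the drawing appear as C1-N4 with a bond order of 2.23 at the transition state and N5-C6 with a bond order of 2.54. The two forming bonds have made 22% of their change in bond order on average. C1-N5 and S7-C6 are about equally far along at the transition state. This is an early transition state, and along the path the bonds change in one stage. As for the charge, partner A has given up 0.08 e of charge at the transition state, and partner B has taken up 0.08 e of charge at the transition state.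

How high is the pass, and where does the step end? What follows is electronic energy at ωB97X-D/def2-TZVP on geometries from B3LYP-D3(BJ)/def2-SVP in the gas phase, with each barrier counted from the complex of the two partners, wherever nothing else is named. The calculation gives a barrier of 17.5 kcal/mol at ωB97X-D/def2-TZVP//B3LYP-D3(BJ)/def2-SVP in the gas phase, in electronic energy, above the complex of the two partners. The path closes with a -48.4 kcal/mol reaction energy at ωB97X-D/def2-TZVP//B3LYP-D3(BJ)/def2-SVP in the gas phase, in electronic energy, between the minima at the two ends of the path.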